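`O=c1o[cH:2][c:5](C(F)(F)F)[cH:8][cH:7]1.CC(C)(C)[C:6]#[CH:9]>>CC(C)(C)[C:6]1=[CH:9][C@H:2]2OC(=O)[C@@H:7]1[CH:8]=[C:5]2C(F)(F)F`

`O=c1o[cH:2][c:5](C(F)(F)F)[cH:8][cH:7]1.CO[C:6]#[CH:9]>>CO[C:6]1=[CH:9][C@@H:2]2OC(=O)[C@H:7]1[CH:8]=[C:5]2C(F)(F)F`

The two reactions drawn here belong to one class: read from left to right, each is a Diels-Alder reaction of a 2-pyrone with an alkyne.

One change between the two drawings: the group on C6 of the alkyne. In the tert-butyl member, C6 carries a tert-butyl group, joined through its central carbon; in the methoxy member, C6 carries a methoxy group, joined through oxygen. Everything else is common to both. The other alkyne carbon, C9, is terminal and carries one hydrogen. The pyrone is the diene partner in both members: a six-membered ring with one ring oxygen and a carbonyl carbon beside it. Going round the ring: ring oxygen, C2, C5, C8, C7, carbonyl carbon. C2 is bonded to the ring oxygen, C7 to the carbonyl carbon, and a trifluoromethyl group sits on C5.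

Two bonds form: C7-C6 and C2-C9. No bond breaks. C7-C8 and C5-C2 drop to single bonds, C8-C5 rises to a double bond, and C6-C9, a triple bond in the alkyne, is a double bond in the product. The changed group stands directly on a reacting atom: C6 is the carbon that gains the bond to C7. Each product is a bridged bicyclic lactone containing a new six-membered carbon ring. Its lactone bridge, made of the old ring oxygen and carbonyl carbon, spans C2 and C7.

Each structure is the one optimised at B3LYP-D3(BJ)/def2-SVP, whatever the level of its energy; a gap is called only where it is larger than 1.0 kcal/mol; a barrier means, for both members, the height above the separated molecules; all barriers here are electronic energies in the gas phase. At B3LYP/def2-SVP the barrier is 27.8 kcal/mol for the tert-butyl member and 22.5 kcal/mol for the methoxy member: the two lie 5.3 kcal/mol apart, and the methoxy member has the lower barrier. The barriers at B3LYP-D3(BJ)/def2-SVP are 17.1 kcal/mol for the tert-butyl member and 14.8 kcal/mol for the methoxy member: the two lie 2.3 kcal/mol apart, and the methoxy member has the lower barrier. Going from B3LYP/def2-SVP to B3LYP-D3(BJ)/def2-SVP, the barrier of the tert-butyl member moves by -10.7 kcal/mol, that of the methoxy member by -7.7 kcal/mol; taken as the methoxy member's barrier less the tert-butyl member's, the gap is -5.3 kcal/mol at B3LYP/def2-SVP and -2.3 kcal/mol at B3LYP-D3(BJ)/def2-SVP, a move of 3.0 kcal/mol. Over 533 counted pairs, made of 315 reactions of this class, the median size of a barrier's move is 9.3 kcal/mol, that of a gap's move 0.9 kcal/mol; 2.0 kcal/mol or less holds for eight of ten gaps; where the gap is called at B3LYP/def2-SVP, in 329 pairs, the order holds at B3LYP-D3(BJ)/def2-SVP in 238, turns in 6 and is too close to call in 85; the count holds this pair too. Should a further pair of this class come up, the gap at B3LYP-D3(BJ)/def2-SVP is usually found within 2.0 kcal/mol of the gap at B3LYP/def2-SVP; a barrier by itself moves by 9.3 kcal/mol in the median, at least twice as far as a gap (0.9 kcal/mol); what is counted is how the change of level carries through a pair, not the error of either level. For this pair the gap's move is 3.0 kcal/mol: beyond the 2.0 kcal/mol of eight in ten; the order of the two holds, with the methoxy member the lower at B3LYP/def2-SVP as at B3LYP-D3(BJ)/def2-SVP.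

How often such an estimate holds was counted on some computed cases of the class; for further cases it may hold less often.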